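Bonds to make and break, read off `C=[C:7]([CH:2]=O)[C:6]1=[C:9](O)C1>>C=[C:7]=[C:6]1C[C:9]1(O)[CH:2]=O`: C9-C2 forms, C7-C2 breaks. A carbon-carbon bond forms, a carbon-carbon bond breaks, a carbon-carbon single bond becomes a double bond and a carbon-carbon double bond becomes a single bond: this pattern the step shares with the other members of its class, steps that start from one molecule, all from two public data sets, all recomputed at one level. The sorting looks at the changing bonds and at which of them share an atom, at nothing beyond in the molecule; the members hold up to 10 non-hydrogen atoms.

The reactant is built on a three-membered carbon ring, a cyclopropene. Its ring double bond is C9-C6, and the third ring atom is an unlabelled methylene carbon. C9 bears a hydroxyl group. C6 bears the side chain, attached through the single bond C6-C7. C7 is an alkene carbon: a double bond joins it to a terminal methylene group, and the single bond C7-C2 joins it to a formyl group. C2 is the formyl carbon, with its hydrogen and its doubly bonded oxygen. In the reactant, C9 and C2 stand three bonds apart, along the path through C6 and C7.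

C2 is the atom shared by the two bonds named at the start: its carbon neighbour is C7 in the reactant and C9 in the product. In the same step, C9-C6 drops to a single bond and C6-C7 rises to a double bond. At the saddle point the reacting atoms C2, C6, C7 and C9 form a ring of four atoms. New in the product is a three-membered ring with all its ring bonds single, where C9 bears both the hydroxyl and the formyl group, and an allene unit, with C7 as its central carbon, attached to the ring at C6.

Both barriers count from the minimum at the reactant end of the path, at B3LYP-D3(BJ)/def2-SVP, with geometries and harmonic frequencies of that level, as an ideal gas at 298.15 K and 1 atm; in this class one molecule passes through the saddle point. Zero-point energy, thermal enthalpy and entropy all change on the way up; the first two changes, and minus the temperature times the third, make the electronic barrier a free energy of activation. In free energy the barrier of this step reads 67.3 kcal/mol, in electronic energy 69.0 kcal/mol: they differ by the correction, -1.7 kcal/mol. The class is counted over 812 steps: their median correction is -2.1 kcal/mol, and four in five of them fall between -3.8 kcal/mol and -0.1 kcal/mol; the step told here lies inside that range. Taking 2.1 kcal/mol off the electronic barrier of each of these steps gave the one in free energy to within 2.0 kcal/mol in at least four cases in five: the margin to keep. Checked on this step itself: 66.9 kcal/mol from the rule, 67.3 kcal/mol from the calculation, a distance of 0.4 kcal/mol, inside the margin.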